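In `CC(C)(C)C[NH2:2].C=[CH:7][CH:9]=O>>CC(C)(C)C[NH:2][CH:9]=O.C=[CH2:7]` the bonds change within a ring of four atoms at the saddle point: N2, H2, C7 and C9. This step is classed by the bonds that change in it: a carbon-hydrogen bond forms, a carbon-nitrogen bond forms, a carbon-carbon bond breaks and a hydrogen-nitrogen bond breaks; the other members are steps that start from two molecules, taken from a public data set and computed anew, that share this pattern. For the class it counts which bonds change and which of them share an atom, nothing else in the molecules; no member has more than 10 non-hydrogen atoms. One molecule is neopentylamine, a primary amine. Its nitrogen, N2, carries two hydrogens, one of them H2, and a methylene carbon. That methylene carbon is bonded to a quaternary carbon with three methyl groups, and the neopentyl group on N2 counts five carbons in all. The other molecule is acrolein, a chain of three carbons and one oxygen. C9 is the aldehyde carbon: it has a double bond to the oxygen, one hydrogen and a single bond to C7. C7 is the inner alkene carbon: it has one hydrogen, the single bond to C9 and a double bond to a terminal methylene carbon. All the species as drawn are neutral and carry no formal charge. Two bonds break: N2-H2 in the amine and C7-C9 in acrolein. Two bonds form, each between an atom of the amine and an atom of acrolein: H2-C7 and N2-C9. The new N2-C9 bond gives a formamide: C9 now bears N2, the oxygen and its hydrogen, and N2 bears C9, the methylene carbon and one hydrogen. The new H2-C7 bond gives ethene, in which C7 bears two hydrogens and the double bond to the terminal methylene carbon. Both barriers count from the separated molecules, at B3LYP-D3(BJ)/def2-SVP in the gas phase, with geometries and harmonic frequencies of that level; in this class two molecules meet at the saddle point. The zero-point energy is the vibrational energy left at absolute zero; the saddle point's share less the starting point's is added to the electronic barrier. A correction of -2.2 kcal/mol leads from this step's barrier of 56.1 kcal/mol in electronic energy to 53.9 kcal/mol with zero-point energy. The class is counted over 88 steps: their median correction is -1.9 kcal/mol, and four in five of them fall between -2.9 kcal/mol and -0.5 kcal/mol; the step told here lies inside that range. The rule to carry over: electronic barrier less 1.9 kcal/mol gives the barrier with zero-point energy, within 1.4 kcal/mol for at least four in five counted steps. On this step the rule predicts 54.2 kcal/mol, the calculation finds 53.9 kcal/mol, 0.3 kcal/mol away, inside the margin.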